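Two molecules stand on the left, and the step as drawn reads `COC(=O)[N:4]=[N+:1]=[N-:3].C/[CH:7]=[CH:8]/C1CCC1>>COC(=O)[N:4]1[N:1]=[N:3][C@@H:7](C)[C@@H:8]1C1CCC1`. In the azide `COC(=O)[N:4]=[N+:1]=[N-:3]`, N4 carries the methoxycarbonyl group and is bonded to N1, which is bonded in turn to the terminal N3. In the alkene `C/[CH:7]=[CH:8]/C1CCC1`, C7 and C8 are joined by the double bond; C7 carries a methyl group and C8 carries a cyclobutyl ring. Two bonds form, N4-C8 and N3-C7. C8-C7 drops to a single bond, and so does N4-N1. The product `COC(=O)[N:4]1[N:1]=[N:3][C@@H:7](C)[C@@H:8]1C1CCC1` holds a ring of five atoms: N4, N1, N3, C7 and C8.

As drawn, from left to right, this step is a 1,3-dipolar cycloaddition of an azide to an alkene.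

How high is the barrier of this step? How many numbers belong to its one saddle point, and which kind of energy and which zero stands behind each of them?

What follows is electronic energy at ωB97M-V/def2-TZVP on geometries from B3LYP-D3(BJ)/def2-SVP in the gas phase, with each barrier counted from the separated molecules, wherever nothing else is named. The calculation places the saddle point at a 19.6 kcal/mol barrier in electronic energy above the separated molecules at ωB97M-V/def2-TZVP//B3LYP-D3(BJ)/def2-SVP in the gas phase.

What happens as the kind of energy changes? With zero-point energy included, the step has a 20.5 kcal/mol barrier in electronic energy with zero-point energy above the separated molecules at ωB97M-V/def2-TZVP//B3LYP-D3(BJ)/def2-SVP in the gas phase. The next kind is enthalpy, where the step has a 20.1 kcal/mol barrier in enthalpy above the separated molecules at ωB97M-V/def2-TZVP//B3LYP-D3(BJ)/def2-SVP in the gas phase.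

The quantity of activation that enters the rate constant of transition state theory is the difference between the transition state and the starting state at a given temperature and standard state.

For this step, the free energy comes out as a 33.0 kcal/mol barrier in free energy (harmonic, 1 atm) above the separated molecules at ωB97M-V/def2-TZVP//B3LYP-D3(BJ)/def2-SVP in the gas phase. With the low modes treated after Grimme, the step has a 34.1 kcal/mol barrier in free energy (low modes after Grimme, 1 atm) above the separated molecules at ωB97M-V/def2-TZVP//B3LYP-D3(BJ)/def2-SVP in the gas phase.

What does the standard state do? With the molar standard state, the step has a 31.1 kcal/mol barrier in free energy (harmonic, 1 M) above the separated molecules at ωB97M-V/def2-TZVP//B3LYP-D3(BJ)/def2-SVP in the gas phase. The same standard state with the Grimme treatment gives a 32.2 kcal/mol barrier in free energy (low modes after Grimme, 1 M) above the separated molecules at ωB97M-V/def2-TZVP//B3LYP-D3(BJ)/def2-SVP in the gas phase.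

From where is the barrier counted? The two molecules also form a complex, and this minimum at the reactant end of the path is a starting point of its own. Counted from there, the step has a 23.0 kcal/mol barrier in electronic energy above the complex of the two partners at ωB97M-V/def2-TZVP//B3LYP-D3(BJ)/def2-SVP in the gas phase. For the free energy, the same starting point gives a 25.5 kcal/mol barrier in free energy (harmonic, 1 atm) above the complex of the two partners at ωB97M-V/def2-TZVP//B3LYP-D3(BJ)/def2-SVP in the gas phase.

How far apart do the two zeros lie at the level used for the geometries? Counted from the complex of the two partners the barrier in electronic energy at B3LYP-D3(BJ)/def2-SVP in the gas phase is 5.6 kcal/mol higher than counted from the separated molecules. One caution: in a basis of this size each partner borrows the other's basis functions once the two are close, which lowers the complex and the transition state by a few kcal/mol against the separated molecules (basis-set superposition).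

Where does the step lead? The path has a -25.9 kcal/mol reaction energy in electronic energy between the minima at the two ends of the path at B3LYP-D3(BJ)/def2-SVP in the gas phase. The step has a -30.4 kcal/mol reaction energy in electronic energy between the minima at the two ends of the path at ωB97M-V/def2-TZVP//B3LYP-D3(BJ)/def2-SVP in the gas phase.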